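`CC(C)(C)[C@@H:3]1[CH2:4][C:5](=O)[O:2]1`

What happens to the barrier for loss of carbon dioxide from a four-membered cyclic ester when the group on C3 is tert-butyl in one member and 4-bromophenyl in the other?

The two reactants are `CC(C)(C)[C@@H:3]1[CH2:4][C:5](=O)[O:2]1` for the tert-butyl member and `O=[C:5]1[CH2:4][C@H:3](c2ccc(Br)cc2)[O:2]1` for the 4-bromophenyl member, and each is a four-membered ring. Going round the ring, C3 carries the varied group and one hydrogen, C4 is a methylene carbon, C5 is the carbonyl carbon, and O2 links C5 back to C3. Nothing else differs between the members. The labelled reactions are `CC(C)(C)[C@@H:3]1[CH2:4][C:5](=O)[O:2]1>>CC(C)(C)[CH:3]=[CH2:4].O=[C:5]=[O:2]` and `O=[C:5]1[CH2:4][C@H:3](c2ccc(Br)cc2)[O:2]1>>O=[C:5]=[O:2].Brc1ccc([CH:3]=[CH2:4])cc1`. In this step C3-O2 and C4-C5 break, while C4-C3 rises to a double bond and O2-C5 rises to a double bond. The varied group stands on a reacting atom, C3, and next to C4.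

The forecaster expected positive charge to build on C3 at the transition state. It reasoned that the barrier would depend above all on how well the group on C3 could stabilize that charge. The aryl ring should spread the charge into its ring and conjugate with the emerging double bond. The tert-butyl group would offer much weaker help. The forecaster concluded that the 4-bromophenyl member would have the lower barrier by a clear gap.

Barriers are counted from the reactant at its lowest located minimum; unless something else is named they are given in electronic energy, in the gas phase, at ωB97M-V/def2-TZVP//B3LYP-D3(BJ)/def2-SVP. The blind forecast that the 4-bromophenyl member would have the lower barrier holds: the barrier in electronic energy above the reactant at its lowest located minimum at ωB97M-V/def2-TZVP//B3LYP-D3(BJ)/def2-SVP in the gas phase for the 4-bromophenyl member, 39.2 kcal/mol, is lower than that for the tert-butyl member, 40.8 kcal/mol. Now the size of the gap. The blind forecast of 6.0 kcal/mol for the gap by which the 4-bromophenyl member would lie below the other, both barriers taken in electronic energy above the reactant at its lowest located minimum at ωB97M-V/def2-TZVP//B3LYP-D3(BJ)/def2-SVP in the gas phase, came out 4.4 kcal/mol too large. In the calculation, the barrier in electronic energy above the reactant at its lowest located minimum at ωB97M-V/def2-TZVP//B3LYP-D3(BJ)/def2-SVP in the gas phase of the tert-butyl member lies 1.6 kcal/mol above that of the 4-bromophenyl member. For comparison, the barrier in electronic energy above the reactant at its lowest located minimum at B3LYP-D3(BJ)/def2-SVP in the gas phase for the tert-butyl member, 36.3 kcal/mol, is higher than that for the 4-bromophenyl member, 32.0 kcal/mol.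

Start at the atom that carries the group, with its bond to O2. Here C3-O2 at the transition state of the 4-bromophenyl member, 2.25 Å, is longer than that bond at the transition state of the tert-butyl member, 2.17 Å. Then C4-C5: C4-C5 at the transition state of the tert-butyl member, 1.78 Å, is longer than that bond at the transition state of the 4-bromophenyl member, 1.72 Å.

The bond orders are of Wiberg's kind, in the IAO basis, at B3LYP-D3(BJ)/def2-SVP. For how far the bonds have come, the mean share of their change in bond order that the two breaking bonds have made at the transition state of the 4-bromophenyl member, 57%, and that at the transition state of the tert-butyl member, 59%, are about the same. Within each member, C3-O2 is further along than C4-C5 at the transition state of the 4-bromophenyl member, and at the transition state of the tert-butyl member, C4-C5 is less advanced than C3-O2. How evenly the two bonds change comes next: the synchronicity at the transition state of the 4-bromophenyl member, 0.57, is smaller than that at the transition state of the tert-butyl member, 0.68. Along the path, the transition state is central in both members.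

The step ends with carbon dioxide and the alkene: the reaction energy in electronic energy between the separate, relaxed molecules of the two sides at ωB97M-V/def2-TZVP//B3LYP-D3(BJ)/def2-SVP in the gas phase for the 4-bromophenyl member, -10.0 kcal/mol, is lower than that for the tert-butyl member, -5.7 kcal/mol.

Does the barrier go along with the C3-O2 distance at the transition state in this pair?

In this pair the lower barrier in electronic energy above the reactant at its lowest located minimum at ωB97M-V/def2-TZVP//B3LYP-D3(BJ)/def2-SVP in the gas phase goes with the longer C3-O2 distance at the transition state.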